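Question: in the step `O=[S@@:6]1[CH2:9][C:7](c2cccc(F)c2)=[CH:4][CH2:2][O:8]1>>O=[S:6]=[O:8].Fc1cccc([C:7](=[CH2:9])[CH:4]=[CH2:2])c1`, which bonds change, what sits at the reacting atoms, and how high is the barrier? The step drawn here, read from left to right, is a retro-hetero-Diels-Alder loss of sulfur dioxide from a sultine to a diene. The aryl group, a phenyl ring with fluorine at a meta position, sits on C7, and C7 carries the ring double bond to C4. C4 bears one hydrogen. C9 and C2 are methylene groups: C9 stands between C7 and S6, and C2 stands between C4 and O8. Apart from these hydrogens, C9, C4 and C2 carry nothing beyond their ring neighbours. S6 is a stereocentre as drawn; it bears C9, O8 and a doubly bonded oxygen outside the ring. The reactant is a single ring of six atoms, running S6, C9, C7, C4, C2, O8 and back to S6 through the O8-S6 single bond.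

Two bonds break: C9-S6 breaks and C2-O8 breaks. In the same step C7-C4 drops to a single bond, C9-C7 rises to a double bond, C4-C2 rises to a double bond, and O8-S6 rises to a double bond. At the saddle point the reacting atoms form a ring of six atoms, and the transition state is endo. S6 now bears two doubly bonded oxygens and no carbon. The new diene has methylene ends at C9 and C2, with the aryl group on C7 and one hydrogen on C4.

Counted from the reactant at its lowest located minimum: electronic energies, gas phase, geometries from B3LYP-D3(BJ)/def2-SVP throughout. This step's barrier is 24.2 kcal/mol at M06-2X/def2-TZVP and 23.3 kcal/mol at ωB97M-V/def2-TZVP: it moves by -0.9 kcal/mol. For that change the class's median is -0.4 kcal/mol over 105 steps computed alike; eight of ten lie between -1.0 kcal/mol and +0.3 kcal/mol; this step lies inside that span. The class's median move, -0.4 kcal/mol, is small: what counts on a next step of this class computed alike is the allowance: the barrier at M06-2X/def2-TZVP with the median added came within 0.7 kcal/mol of the barrier at ωB97M-V/def2-TZVP in eight of ten or more of these steps. For this step too the sum came within the allowance: 23.8 kcal/mol, 0.5 kcal/mol from its barrier at ωB97M-V/def2-TZVP; without the median added the miss is 0.9 kcal/mol; this step is itself among the 105 steps counted.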